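The bonds to make and break are read off the drawing, `FC(F)(F)[c:11]1[cH:4][cH:7][c:9]([O:8][CH2:5][CH:1]=[CH2:2])[cH:3][cH:13]1>>FC(F)(F)[C:11]1=[CH:4][C@@H:7]([CH2:2][CH:1]=[CH2:5])[C:9](=[O:8])[CH:3]=[CH:13]1`: C7-C2 has to be made and O8-C5 has to be broken. As drawn, from left to right, this step is a Claisen-type [3,3]-sigmatropic rearrangement of an allyl vinyl or allyl aryl ether, sulfide or amine. The left side is an ether. O8 joins the benzene ring at C9 to an allyl chain of C5, C1 and C2, with C5 the methylene on oxygen and C2 the methylene end of the C1-C2 double bond. C7, a ring neighbour of C9, bears one hydrogen, and C11, the ring carbon opposite C9, bears the trifluoromethyl group. The right side is a cyclohexadienone built on the same six ring carbons. C9 is its ketone carbon, and C9-O8 rises to a double bond. C7 is a stereocentre as drawn, bearing its hydrogen and the allyl chain, now joined through C2. C7-C9 drops to a single bond, and C7-C4 drops to a single bond. Further round the ring, C4-C11 rises to a double bond, C11-C13 drops to a single bond, C13-C3 rises to a double bond, and C3-C9 drops to a single bond. In the chain, C1-C2 drops to a single bond and C5-C1 rises to a double bond, with C5 as the new methylene end. The energies are electronic, in the gas phase; reaction energies are differences between the reactant and the product, each at its lowest located minimum; both levels are run on one set of geometries, from B3LYP-D3(BJ)/def2-SVP. The reaction energy of this step is 13.5 kcal/mol at M06-2X/def2-TZVP, 10.1 kcal/mol at ωB97M-V/def2-TZVP; the shift is -3.4 kcal/mol. Over 2,197 counted steps of this class, the shift has a median of -2.6 kcal/mol, eight of ten from -3.4 kcal/mol to -1.4 kcal/mol; this step is among those counted and lies at the lower end of that span. With a further step of this class in hand, take 2.6 kcal/mol off its reaction energy at M06-2X/def2-TZVP to estimate the one at ωB97M-V/def2-TZVP, usually to within 1.2 kcal/mol, as far as that span reaches from the median; such a margin covers the move from one level to the other and says nothing of the error left at the second. Worked on this step, 13.5 kcal/mol less 2.6 kcal/mol makes 10.9 kcal/mol, where ωB97M-V/def2-TZVP gives 10.1 kcal/mol; the difference, 0.8 kcal/mol, is inside the margin.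

How often such an estimate holds was counted on some computed cases of the class; for further cases it may hold less often.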